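`N[C:6](O)(O)[C:1](O)(O)[OH:9]`

A ring of four atoms, C1, O9, H9 and C6, stands at the saddle point of the step drawn as `N[C:6](O)(O)[C:1](O)(O)[OH:9]>>O[C:1](O)=[O:9].N[CH:6](O)O`. The bonds that change in this step: a carbon-hydrogen bond forms, a carbon-carbon bond breaks, a hydrogen-oxygen bond breaks and a carbon-oxygen single bond becomes a double bond; the members of its class, steps that start from one molecule, drawn from two public data sets and recomputed here, share this pattern. The sorting looks at the changing bonds and at which of them share an atom, at nothing beyond in the molecule; the members hold up to 10 non-hydrogen atoms.

The reactant, `N[C:6](O)(O)[C:1](O)(O)[OH:9]`, is a neutral open chain of two carbon atoms, with five oxygen atoms and one nitrogen atom around them, eight non-hydrogen atoms in all. C1-C6 is its one carbon-carbon bond. C6 carries an amino group and two hydroxyl groups, and C1 is its fourth neighbour. C1 carries three hydroxyl groups, and C6 is its fourth neighbour. One of these three groups is the reacting one, made up of O9 and H9. Neither carbon atom carries a hydrogen as drawn, and no atom of the reactant has a formal charge.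

H9 is bound to O9 in the reactant and to C6 in the product: O9-H9 breaks and C6-H9 forms. The oxygen that loses H9 stands on C1, and the carbon that receives it stands at the other end of C1-C6. C1-C6 breaks, and one molecule becomes two. C1-O9 rises to a double bond. The products are carbonic acid, `[O:9]=[C:1](O)O`, whose new feature is the double bond from C1 to O9, and `N[CH:6](O)O`, in which C6 now bears the former H9 where C1 stood.

One level throughout, B3LYP-D3(BJ)/def2-SVP, geometries and harmonic frequencies included; 298.15 K, an ideal gas at 1 atm; in this class one molecule passes through the saddle point; each barrier is taken from the minimum at the reactant end of the path. Three terms lead from the electronic barrier to the free energy of activation: zero-point energy, thermal enthalpy, and minus the temperature times the entropy, each as a change. This step has an electronic barrier of 80.2 kcal/mol; in free energy it stands at 74.3 kcal/mol: a correction of -5.9 kcal/mol. Taken alone the entropy term amounts to -1.1 kcal/mol; with one molecule, translation is kept and rotation nearly so, and what changes is vibration. 191 steps of the class are counted: their median correction is -5.2 kcal/mol, and four of five run from -6.4 kcal/mol to -3.9 kcal/mol; this step's correction lies inside that range. To estimate a further step of this class, take 5.2 kcal/mol off its electronic barrier and expect to be within 1.3 kcal/mol, as for at least four in five counted steps. For this step the median correction gives 75.0 kcal/mol, the computed barrier 74.3 kcal/mol: a gap of 0.7 kcal/mol, inside the margin.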